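The forecaster could see the drawn structures and the bonds that change, and it could see no number from the calculation. It had no energy, no length and no charge to go on.

The reaction as drawn is `n1cccc(S(N2CCN(c3ccc(C(NCc4ccc(cc4)F)=O)nn3)CC2)(=O)=O)[c:3]1[O-:1].c1cc(ccc1F)[CH2:5][Br:9]>>c1(ccc([CH2:5][O:1][c:3]2c(S(=O)(=O)N3CCN(CC3)c3nnc(cc3)C(NCc3ccc(cc3)F)=O)cccn2)cc1)F.[Br-:9]`. The drawing shows a substitution of halide by an aryloxide. In the substrate, O1 carries the negative charge and stands on C3, a ring carbon between the ring nitrogen and the carbon that bears the sulfonyl group. In the fluorobenzyl bromide, C5 is a methylene carbon that bears Br9 and a fluorinated benzene ring. O1-C5 forms and C5-Br9 breaks.

How high should the barrier be? The forecaster pictured O1 attacking C5 from the back with bromide leaving. It reasoned that the benzylic ring would stabilise the partly cationic carbon at the transition state. The forecaster expected bromide to be a good leaving group. It judged the attacking oxygen to be the less favourable partner. The forecaster expected its charge to be spread into the pyridine ring and onto the ring nitrogen. It assumed that the sulfonyl group would withdraw further density. Such a stabilised anion should meet a real barrier. The forecaster expected the partners to be well bound before reaction, and it reasoned that some of that binding would be given up at the saddle point. From these reasons the forecaster inferred one figure for the barrier.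

How long should the two changing bonds be at the transition state? The forecaster reasoned that a carbon-oxygen bond would replace a weaker carbon-bromine bond. It expected the stabilised anion to limit the driving force. The forecaster concluded that the transition state would be fairly central. Both O1-C5 and C5-Br9 should then be stretched beyond their finished lengths. The forecaster guessed one figure for each.

What height does the calculation give? The origin of both energies and geometries is OrbMol v2, a neural network potential. Barriers start from the two partners' complex, in gas-phase free energy (low modes treated after Grimme, 1 atm and 298 K), except where stated. This step has a barrier that comes to 17.0 kcal/mol. The blind forecast of 12.0 kcal/mol for the barrier came out 5.0 kcal/mol too low. The path started from a single initial conformer.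

What do the bonds look like at the transition state? GFN2-xTB supplied both the charges and the Wiberg bond orders. The transition state shows a bond order of 0.32 for O1-C5 at the transition state beside a bond order of 0.47 for C5-Br9. The ring bond to the same oxygen comes with a bond order of 1.37 for C3-O1. The three reacting atoms form an angle O1-C5-Br9 of 167° at the transition state.

What has passed between the partners there? The substrate has given up charge at the saddle point, and the fluorobenzyl bromide has taken up charge at the transition state.

How long is the new bond? The product has an O1-C5 separation of 1.44 Å at the path's end, and the saddle point has O1-C5 measuring 2.00 Å in the transition state. The forecast of 2.02 Å for O1-C5 was 0.02 Å too long.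

And the bond to bromine? The reactant has a C5-Br9 length of 1.98 Å at the path's start, and the saddle point has C5-Br9 at 2.51 Å in the transition structure. The guess of 2.36 Å for C5-Br9 proved 0.15 Å too short. The potential was built to copy ωB97M-V in def2-TZVPD.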